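`Br[C:7]#[N+:4][O-:8].CC(=O)[C:1]1=[CH:6]C(=O)C=CC1=O`

Start with the bonds, and keep your eye on the atom labels. Two bonds are new: C7-C1 forms, and O8-C6 forms. Nothing in the drawing breaks outright. What else changes? C7-N4, drawn as a triple bond in `Br[C:7]#[N+:4][O-:8]`, drops to a double bond in the product. C1-C6, the ring double bond of `CC(=O)[C:1]1=[CH:6]C(=O)C=CC1=O`, drops to a single bond. Now look at where the groups sit. C7 carries the bromine, N4 stands between C7 and O8, and O8 bears the formal negative charge while N4 bears the positive one. On the other molecule C1 carries the acetyl group and C6 carries a hydrogen; each of them has a ring carbonyl group as its neighbour. Join the ends as labelled and you get `CC(=O)[C@@:1]12C(=O)C=CC(=O)[C@@H:6]1[O:8][N:4]=[C:7]2Br`, where C1 has become a carbon with four carbon neighbours and C6 is bonded to O8.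

What does the saddle point look like? The reacting atoms C7, N4, O8, C6 and C1 form a ring of five atoms there, and the calculation describes a carbonyl group conjugated with the reacting C1-C6 double bond as s-cis to that bond.

Now you need an energy, and an energy needs a convention. Here it is: what follows is electronic energy at B3LYP-D3(BJ)/def2-SVP in the gas phase wherever nothing else is named, with each barrier counted from the separated molecules. The saddle point and the minima on both sides were optimised at that level. For the climb the optimised structures yield a 1.1 kcal/mol barrier in electronic energy above the separated molecules at B3LYP-D3(BJ)/def2-SVP in the gas phase. For the whole step they yield a reaction energy in electronic energy between the separate, relaxed molecules of the two sides at B3LYP-D3(BJ)/def2-SVP in the gas phase that comes to -39.4 kcal/mol.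

Here is the open question for today. How high is this barrier when the energies of those same structures are taken at another level? And what happens to the reaction energy?

Take the levels by name, one at a time. We begin with the Minnesota one, which puts a 9.5 kcal/mol barrier in electronic energy above the separated molecules at M06-2X/def2-TZVP//B3LYP-D3(BJ)/def2-SVP in the gas phase in front of the two molecules. How does that stand against the geometry's own level? Well, going from B3LYP-D3(BJ)/def2-SVP to M06-2X/def2-TZVP//B3LYP-D3(BJ)/def2-SVP, in electronic energy in the gas phase, raises the barrier, counted from the separated molecules, by 8.4 kcal/mol. For the step as a whole you get a reaction energy in electronic energy between the separate, relaxed molecules of the two sides at M06-2X/def2-TZVP//B3LYP-D3(BJ)/def2-SVP in the gas phase that comes to -42.4 kcal/mol.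

Next in line, the single points return a 3.7 kcal/mol barrier in electronic energy above the separated molecules at PBE0-D3(BJ)/def2-TZVP//B3LYP-D3(BJ)/def2-SVP in the gas phase. As for the shift, going from B3LYP-D3(BJ)/def2-SVP to PBE0-D3(BJ)/def2-TZVP//B3LYP-D3(BJ)/def2-SVP, in electronic energy in the gas phase, raises the barrier, counted from the separated molecules, by 2.6 kcal/mol. Beside it stands a reaction energy in electronic energy between the separate, relaxed molecules of the two sides at PBE0-D3(BJ)/def2-TZVP//B3LYP-D3(BJ)/def2-SVP in the gas phase that comes to -43.5 kcal/mol.

One level remains, and there the climb comes out as a 5.6 kcal/mol barrier in electronic energy above the separated molecules at ωB97M-V/def2-TZVP//B3LYP-D3(BJ)/def2-SVP in the gas phase. The two sides are separated by a reaction energy in electronic energy between the separate, relaxed molecules of the two sides at ωB97M-V/def2-TZVP//B3LYP-D3(BJ)/def2-SVP in the gas phase that comes to -47.3 kcal/mol. And the shift? Write it down beside the other two: going from B3LYP-D3(BJ)/def2-SVP to ωB97M-V/def2-TZVP//B3LYP-D3(BJ)/def2-SVP, in electronic energy in the gas phase, raises the barrier, counted from the separated molecules, by 4.5 kcal/mol.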